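Start with the drawing: `CC[C@@:3]1(c2ccco2)[CH2:2][C:4](=O)[O:6]1>>CC[C:3](c1ccco1)=[CH2:2].O=[C:4]=[O:6]`. On the left you have a ring of four atoms, C3, C2, C4 and O6. What sits on them? C3 carries an ethyl group and a furan ring, and it is bonded to the ring oxygen O6. C2 is a methylene between C3 and C4, and C4 is the carbonyl carbon. Which bonds change? C2-C4 breaks and C3-O6 breaks. C2-C3 rises to a double bond, which gives the alkene on the right, with the ethyl group and the furan ring on C3. O6-C4 rises to a double bond, and the carbonyl carbon leaves as part of carbon dioxide. As drawn, from left to right, this step is a loss of carbon dioxide from a beta-lactone ([2+2] cycloreversion to an alkene).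

What did the calculation do with these structures? The saddle point and the minima on both sides were optimised at B3LYP-D3(BJ)/def2-SVP, in gas phase. Every other level you meet here is a single point on those geometries. So three questions are open. What does each change of level do to the barrier? How high is the barrier at each level? And what becomes of the reaction energy?

Unless something else is named, an energy here is an electronic energy at B3LYP-D3(BJ)/def2-SVP in the gas phase, and a barrier is counted from the reactant at its lowest located minimum.

The names of the levels give you an order: the dispersion term, then the basis set, then the other functional in two basis sets. What does the dispersion term do? At B3LYP-D3(BJ)/def2-SVP, in electronic energy, the D3(BJ) dispersion term moves the barrier, counted from the reactant at its lowest located minimum, by 0.6 kcal/mol, which counts as about the same. Change the basis set next: going from B3LYP-D3(BJ)/def2-SVP to B3LYP-D3(BJ)/6-31G(d)//B3LYP-D3(BJ)/def2-SVP, in electronic energy in the gas phase, lowers the barrier, counted from the reactant at its lowest located minimum, by 1.3 kcal/mol. And the other functional? Going from B3LYP-D3(BJ)/def2-SVP to PBE0-D3(BJ)/def2-SVP//B3LYP-D3(BJ)/def2-SVP, in electronic energy in the gas phase, raises the barrier, counted from the reactant at its lowest located minimum, by 5.6 kcal/mol. The final change touches functional and basis set in one go: going from B3LYP-D3(BJ)/def2-SVP to PBE0-D3(BJ)/def2-TZVP//B3LYP-D3(BJ)/def2-SVP, in electronic energy in the gas phase, raises the barrier, counted from the reactant at its lowest located minimum, by 2.4 kcal/mol.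

Those were the shifts. How high are the barriers themselves, with the geometry's own level at the head and the others in the same order? On the geometries optimised at B3LYP-D3(BJ)/def2-SVP, the saddle point's and those of the minima on both sides, the barrier in electronic energy above the reactant at its lowest located minimum in the gas phase comes to 25.3 kcal/mol at B3LYP-D3(BJ)/def2-SVP, 25.9 kcal/mol at B3LYP/def2-SVP, 24.1 kcal/mol at B3LYP-D3(BJ)/6-31G(d), 30.9 kcal/mol at PBE0-D3(BJ)/def2-SVP and 27.7 kcal/mol at PBE0-D3(BJ)/def2-TZVP.

Now compare the two ends of the step, the ring on the left and the separate molecules on the right. Take the levels in the same order once more. The calculation gives a reaction energy of -11.1 kcal/mol in electronic energy between the separate, relaxed molecules of the two sides at B3LYP-D3(BJ)/def2-SVP in the gas phase. Beside it stands a reaction energy of -15.3 kcal/mol in electronic energy between the separate, relaxed molecules of the two sides at B3LYP/def2-SVP//B3LYP-D3(BJ)/def2-SVP in the gas phase. Next comes a reaction energy of -9.2 kcal/mol in electronic energy between the separate, relaxed molecules of the two sides at B3LYP-D3(BJ)/6-31G(d)//B3LYP-D3(BJ)/def2-SVP in the gas phase. Then you have a reaction energy of -4.3 kcal/mol in electronic energy between the separate, relaxed molecules of the two sides at PBE0-D3(BJ)/def2-SVP//B3LYP-D3(BJ)/def2-SVP in the gas phase. Last comes a reaction energy of -8.4 kcal/mol in electronic energy between the separate, relaxed molecules of the two sides at PBE0-D3(BJ)/def2-TZVP//B3LYP-D3(BJ)/def2-SVP in the gas phase.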